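Student: How high is the barrier of this step, and what exactly does that number tell me?

Let us begin with the drawing: `FC(F)(F)/[CH:2]=[CH:1]/[CH:9]=[CH2:7].O=C1C=C(Cl)C(=O)[CH:6]=[CH:5]1>>O=C1C=C(Cl)C(=O)[C@H:6]2[CH2:7][CH:9]=[CH:1][C@@H:2](C(F)(F)F)[C@@H:5]12`. C2 carries the trifluoromethyl group, while C7 is a methylene end with no substituent. C5 and C6 each stand next to a carbonyl carbon of their ring. The chlorine sits on the other carbon-carbon double bond of that ring. Two new bonds are needed: C7-C6 forms and C2-C5 forms. C9-C1 rises to a double bond. C7-C9 drops to a single bond, C1-C2 drops to a single bond, and C6-C5 drops to a single bond. As drawn, from left to right, this step is a Diels-Alder reaction.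

Before any number, consider what one could reason from the structures alone. The forecaster reasoned that the carbonyls beside C5 and C6 and the chlorine should make that ring a good acceptor of electrons. It thought the trifluoromethyl group on C2 would pull density out of the diene and add to the barrier. It expected a further cost from folding the diene about its central single bond. The forecaster reasoned that trading two pi bonds for two sigma bonds should release a lot of energy. It expected the lost conjugation between the former alkene and its carbonyls to hold that release back.

Now for the calculation. The level is ωB97M-V/def2-TZVP//B3LYP-D3(BJ)/def2-SVP in the gas phase and the energies are given in electronic energy, unless something else is named; a barrier is counted from the separated molecules. On this footing the saddle point lies at a barrier in electronic energy above the separated molecules at ωB97M-V/def2-TZVP//B3LYP-D3(BJ)/def2-SVP in the gas phase that comes to 15.6 kcal/mol. As to the height of that climb, the blind forecast of 18.0 kcal/mol for the barrier in electronic energy above the separated molecules at ωB97M-V/def2-TZVP//B3LYP-D3(BJ)/def2-SVP in the gas phase lies 2.4 kcal/mol over the calculated value.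

Next, ask where the count begins. The two partners also form a complex, a minimum at the reactant end of the path. Counting from that minimum gives a barrier in electronic energy above the complex of the two partners at ωB97M-V/def2-TZVP//B3LYP-D3(BJ)/def2-SVP in the gas phase that comes to 18.4 kcal/mol. The same comparison of zeros exists for the method that produced the geometries. Counted from the complex of the two partners the barrier in electronic energy at B3LYP-D3(BJ)/def2-SVP in the gas phase is 6.0 kcal/mol higher than counted from the separated molecules. The depth of the complex is no sharp number here: in a double-zeta basis close partners borrow each other's basis functions, and that lowers both the complex and the transition state by a few kcal/mol against the separated molecules.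

Now keep the structures and change only the method. With the saddle point and the minima on both sides kept as optimised at B3LYP-D3(BJ)/def2-SVP, the barrier in electronic energy above the separated molecules in the gas phase comes to 7.8 kcal/mol at B3LYP-D3(BJ)/def2-SVP, 7.4 kcal/mol at B3LYP-D3(BJ)/6-31G(d), 10.3 kcal/mol at M06-2X/6-31G(d) and 15.6 kcal/mol at ωB97M-V/def2-TZVP. Pair by pair, going from B3LYP-D3(BJ)/def2-SVP to B3LYP-D3(BJ)/6-31G(d)//B3LYP-D3(BJ)/def2-SVP, in electronic energy in the gas phase, moves the barrier, counted from the separated molecules, by 0.4 kcal/mol, which counts as about the same. Next, going from B3LYP-D3(BJ)/def2-SVP to M06-2X/6-31G(d)//B3LYP-D3(BJ)/def2-SVP, in electronic energy in the gas phase, raises the barrier, counted from the separated molecules, by 2.4 kcal/mol.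

Finally, where does the step lead? The step has a reaction energy in electronic energy between the minima at the two ends of the path at ωB97M-V/def2-TZVP//B3LYP-D3(BJ)/def2-SVP in the gas phase that comes to -39.5 kcal/mol. It also has a reaction energy in electronic energy between the minima at the two ends of the path at B3LYP-D3(BJ)/def2-SVP in the gas phase that comes to -36.1 kcal/mol. It has a reaction energy in electronic energy between the separate, relaxed molecules of the two sides at ωB97M-V/def2-TZVP//B3LYP-D3(BJ)/def2-SVP in the gas phase that comes to -42.4 kcal/mol. The blind forecast of -32.0 kcal/mol for the reaction energy in electronic energy between the separate, relaxed molecules of the two sides at ωB97M-V/def2-TZVP//B3LYP-D3(BJ)/def2-SVP in the gas phase lies 10.4 kcal/mol over the calculated value.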